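Which bonds change in the reaction `C[c:1]1[n:3][cH:7][cH:8][n:5][n:4]1.C[C:10](C)=[CH2:2]>>C[C@:1]12[N:3]=[CH:7][C@H:8]([N:5]=[N:4]1)[CH2:2][C:10]2(C)C`, and how high is the barrier of this step?

Two bonds have to be made, C1-C10 and C8-C2, and none has to be broken outright. The alkene adds across the six-membered ring at C1 and C8, two atoms separated by N3 and C7 on one side and by N4 and N5 on the other. C1 bears the methyl group and C8 bears a hydrogen. Of the alkene, C10 carries two methyl groups and C2 is the methylene end. The drawn product fixes the connection: C10 is joined to C1, the carbon with the methyl group, and C2 is joined to C8, the carbon with the hydrogen. In the same step C10-C2 drops to a single bond. All six bonds of the ring are touched as well. C1-N4, N5-C8, C1-N3 and C7-C8 each drop to a single bond, while N4-N5 and N3-C7 each rise to a double bond.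

The product can be read off from these changes. C1 and C8 are now bridgeheads, linked by three bridges of two atoms each: N3 and C7, N4 and N5, C2 and C10. That makes a bicycle of eight ring atoms. C1 is bonded to its methyl carbon, N3, N4 and C10. C8 is bonded to its hydrogen, N5, C7 and C2. C10 is bonded to its two methyl carbons, C1 and C2. Every methyl group and every hydrogen stays on the atom that carried it in the reactants.

No structure was relaxed in a solvent: each number there rests on single points at the gas-phase geometries and is set against the gas phase; energies are electronic, at B3LYP-D3(BJ)/def2-SVP, the barrier counted from the complex of the two partners; 0.5 kcal/mol or less counts as about the same.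

The calculation finds a barrier of 24.6 kcal/mol in the gas phase for this step.

In acetonitrile the conductor-like model lowers the barrier by 0.6 kcal/mol and SMD lowers it by 0.2 kcal/mol: the second counts as about the same as in the gas phase.

In toluene the conductor-like model lowers the barrier by 0.3 kcal/mol and SMD raises it by 0.4 kcal/mol: both count as about the same as in the gas phase.

Between the two solvents in the conductor-like model the barrier differs by 0.3 kcal/mol, which counts as about the same.

By charge is meant the IAO charge.

The labelled atoms are C1, N3, C7, C8, N5 and N4 of the six-membered ring and C10 and C2 of the alkene, where C1-C10 and C8-C2 form and C10-C2 and the six ring bonds change their order.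

At the transition state the labelled atoms bear about as much charge, signs aside, as at the reactant end of the path.

Of every 100 steps computed alike whose labelled atoms bear about as much charge, signs aside, at the transition state, acetonitrile in the conductor-like model lowers the barrier in 51, leaves it about the same in 33 and raises it in 16: this step is one of the 51 with the lower barrier; in SMD acetonitrile leaves this step's barrier about the same.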